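`C[Si-:2](C)[S@H+:3]Cc1ccc(Br)cc1`

Two methyl groups on Si2, a para-bromobenzyl group on S3, joined through its methylene carbon, and H3 on S3 at the start: `C[Si-:2](C)[S@H+:3]Cc1ccc(Br)cc1>>C[SiH:2](C)[S:3]Cc1ccc(Br)cc1`. The step drawn here, read from left to right, is a shift of a hydrogen from sulfur to silicon in the Lewis adduct of a silylene with a single thiol molecule, the second half of the insertion into the S-H bond, computed in the gas phase. Left side: one molecule with two formal charges. Si2 carries the minus charge and three bonds, to its two methyl carbons and to S3, plus one lone pair. S3 carries the plus charge and three bonds, to Si2, to the methylene carbon and to H3, plus one lone pair. Right side: again one molecule, with no formal charge on any atom. Si2 has four bonds and no lone pair; the new one is Si2-H3. S3 has two bonds, to Si2 and to the methylene carbon, and two lone pairs; S3-H3 is gone. Electron bookkeeping on the drawing: the lone pair of Si2 on the left becomes the bonding pair of Si2-H3, and the bonding pair of S3-H3 becomes the second lone pair on S3. Each reaction energy is taken between the reactant and the product, each at its lowest located minimum; all energies are electronic energies in the gas phase; one set of geometries, optimised at B3LYP-D3(BJ)/def2-SVP, serves both levels. The reaction energy of this step is -53.3 kcal/mol at B3LYP-D3(BJ)/def2-SVP, -55.9 kcal/mol at ωB97M-V/def2-TZVP; the shift is -2.6 kcal/mol. For this class (141 counted steps), the median shift is -1.7 kcal/mol and eight of ten fall between -2.5 kcal/mol and -0.9 kcal/mol; not among those counted, this step lies under that span. As to a further step of the class, the class's rule gives that step's reaction energy at ωB97M-V/def2-TZVP as the one at B3LYP-D3(BJ)/def2-SVP less 1.7 kcal/mol; 0.8 kcal/mol is the margin (how far that span reaches from its median); the margin is on the shift between the two levels alone, not on how accurate either level is. Worked on this step, -53.3 kcal/mol less 1.7 kcal/mol makes -55.0 kcal/mol; the value computed at ωB97M-V/def2-TZVP is -55.9 kcal/mol, a gap of 0.9 kcal/mol, outside the margin; taken over unchanged, the value at B3LYP-D3(BJ)/def2-SVP would lie 2.6 kcal/mol from the one at ωB97M-V/def2-TZVP.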